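How close can anyone come to the barrier and the transition state of this step from the structures alone?

Let us begin with what the forecaster could see, and what not. It had the structures, the bonds that change, the level and the medium; it had no number of the calculation. Here is the step as drawn: `C[Si:1](C)(c1ccco1)[CH2:8][C:2]#[N:5]>>C[Si:1](C)(c1ccco1)[N:5]=[C:2]=[CH2:8]`. On the left, Si1 carries two methyl groups, a furan ring and C8, and C8 is joined to C2, the carbon of the cyano group. On the right, Si1 is bonded to N5, and C8, C2 and N5 form a cumulated chain. Read off the drawing, Si1-C8 breaks and Si1-N5 forms. C8-C2 is drawn single on the left and double on the right, and C2-N5 is drawn triple on the left and double on the right.

The step drawn here, read from left to right, is a 1,3 shift of silicon from carbon to nitrogen in alpha-silyl nitriles.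

The forecaster pictured silicon bridged between C8 and N5 at the crossing point. Silicon should tolerate such bridging far better than carbon would, but the C8-C2-N5 angle would have to bend from linear. The nitrile lone pair should also have to swing toward silicon. The forecaster reasoned that the bending would cost energy, while the bridging would pay some of it back. The forecaster concluded with one figure for the barrier. The forecaster expected the forming Si1-N5 to be stretched past a normal single bond, and it expected the breaking Si1-C8 to be lengthened from its normal value, each with a figure of its own. The forecaster judged the transition state central.

Now to the calculation. Energies need a convention: unless something else is named, barriers are counted from the minimum at the reactant end of the path and given in electronic energy, in the gas phase, at ωB97M-V/def2-TZVP//B3LYP-D3(BJ)/def2-SVP. The overall balance of the step stands at a reaction energy of 9.5 kcal/mol between the minima at the two ends of the path, in electronic energy at ωB97M-V/def2-TZVP//B3LYP-D3(BJ)/def2-SVP in the gas phase. The climb itself comes out as a barrier of 51.8 kcal/mol above the minimum at the reactant end of the path, in electronic energy at ωB97M-V/def2-TZVP//B3LYP-D3(BJ)/def2-SVP in the gas phase. The blind forecast of 32.0 kcal/mol for the barrier in electronic energy above the minimum at the reactant end of the path at ωB97M-V/def2-TZVP//B3LYP-D3(BJ)/def2-SVP in the gas phase came out 19.8 kcal/mol too low.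

Next come the two bonds, one at a time. The breaking bond begins from Si1-C8 at 1.92 Å at the reactant end of the path. The computed geometry has Si1-C8 at 2.43 Å at the transition state. The forecast of 2.25 Å for Si1-C8 came out 0.18 Å too short.

The new bond has its reference in Si1-N5 at 1.77 Å at the product end of the path. The optimised structure holds Si1-N5 at 2.29 Å at the transition state. The forecast of 2.05 Å for Si1-N5 came out 0.24 Å too short.

That leaves the look of the transition state, and here a word on terms helps: by bond order is meant the Wiberg bond order in the IAO basis, by charge the IAO charge, at B3LYP-D3(BJ)/def2-SVP. The two bonds in question stand at a bond order of 0.21 for Si1-N5 at the transition state and a bond order of 0.23 for Si1-C8. Along the chain, the calculation has a bond order of 1.32 for C8-C2 and a bond order of 2.33 for C2-N5. On silicon we find a charge of 1.12 e on Si1 at the reactant end of the path, set beside a charge of 1.24 e on Si1 at the transition state. The nitrogen atom carries a charge of -0.26 e on N5 at the reactant end of the path, set beside a charge of -0.38 e on N5 at the transition state.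

The motion across the saddle can be read as well, and the transition state carries a single imaginary frequency of 363i cm-1. Of the stretching of the two forming and breaking bonds in the imaginary mode, Si1-N5 makes up 56%.

How far has each bond come? Si1-N5 has made 24% of its change in bond order at the transition state, and Si1-C8 has made 73% of its change in bond order. Si1-C8 is further along than Si1-N5 at the transition state. Along the path the bonds change in one stage, and along the path Si1-C8 changes before Si1-N5. The two forming and breaking bonds have made 49% of their change in bond order on average at the transition state. The calculation also assigns a synchronicity of 0.49 at the transition state. As to where the transition state stands on the path, the blind forecast that the transition state would be central holds: the saddle point is central.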